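`C=C(c1ccc(Br)cc1)/[CH:7]=[CH:6]\[CH:9]=[CH:4]/[CH3:8]`

I look at the left side first. C8 is a methyl carbon at one end of a chain, and the chain runs C8, C4, C9, C6, C7. C7 is bonded to a carbon that bears a terminal methylene and a bromine-substituted aryl ring. That gives me the whole step as drawn: `C=C(c1ccc(Br)cc1)/[CH:7]=[CH:6]\[CH:9]=[CH:4]/[CH3:8]>>C=C(c1ccc(Br)cc1)[CH2:7]/[CH:6]=[CH:9]\[CH:4]=[CH2:8]`. H8 sits on C8 on the left and on C7 on the right.

The step drawn here, read from left to right, is a [1,5]-sigmatropic hydrogen shift.

I commit to the bookkeeping. The H8-C8 bond breaks and the H8-C7 bond forms. C8-C4 rises to a double bond, and C9-C6 rises to a double bond. C4-C9 drops to a single bond, and C6-C7 drops to a single bond.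

What would the structures lead one to expect? The forecaster reasoned that no charge separation would be needed. It reasoned that conjugation with the aryl-bearing alkene would lower the barrier a little. It judged the breaking bond of the methyl group to be ordinary. The barrier was expected to be on the low side for a shift in a simple diene.

The forecaster reasoned that the reactant was one long conjugated array. The product should lose that extended conjugation and some alkene substitution, and that loss should make the step uphill. The product was expected to lie above the reactant.

Now I need energies. Barriers are counted from the reactant at its lowest located minimum; unless something else is named they are given in electronic energy, in the gas phase, at ωB97M-V/def2-TZVP//B3LYP-D3(BJ)/def2-SVP. The calculation gives a 39.9 kcal/mol barrier in electronic energy above the reactant at its lowest located minimum at ωB97M-V/def2-TZVP//B3LYP-D3(BJ)/def2-SVP in the gas phase. The blind forecast of 33.0 kcal/mol for the barrier in electronic energy above the reactant at its lowest located minimum at ωB97M-V/def2-TZVP//B3LYP-D3(BJ)/def2-SVP in the gas phase came out 6.9 kcal/mol too low.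

I go through the kinds of energy in turn. One step on from the bare number stands a 37.1 kcal/mol barrier in electronic energy with zero-point energy above the reactant at its lowest located minimum at ωB97M-V/def2-TZVP//B3LYP-D3(BJ)/def2-SVP in the gas phase. Then comes a 36.2 kcal/mol barrier in enthalpy above the reactant at its lowest located minimum at ωB97M-V/def2-TZVP//B3LYP-D3(BJ)/def2-SVP in the gas phase. After that I reach a 38.5 kcal/mol barrier in free energy (harmonic, 1 atm) above the reactant at its lowest located minimum at ωB97M-V/def2-TZVP//B3LYP-D3(BJ)/def2-SVP in the gas phase. The treatment of low modes after Grimme places each vibration's entropy between that of a harmonic oscillator and that of a free rotor, closer to the rotor the softer the vibration, while zero-point energy and enthalpy stay harmonic. That treatment brings a 38.1 kcal/mol barrier in free energy (low modes after Grimme, 1 atm) above the reactant at its lowest located minimum at ωB97M-V/def2-TZVP//B3LYP-D3(BJ)/def2-SVP in the gas phase. A change of standard state brings a 38.5 kcal/mol barrier in free energy (harmonic, 1 M) above the reactant at its lowest located minimum at ωB97M-V/def2-TZVP//B3LYP-D3(BJ)/def2-SVP in the gas phase. With the low modes treated as above, I get a 38.1 kcal/mol barrier in free energy (low modes after Grimme, 1 M) above the reactant at its lowest located minimum at ωB97M-V/def2-TZVP//B3LYP-D3(BJ)/def2-SVP in the gas phase.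

I keep the geometries and change the method. With the saddle point and the minima on both sides kept as optimised at B3LYP-D3(BJ)/def2-SVP, the barrier in electronic energy above the reactant at its lowest located minimum in the gas phase comes to 37.9 kcal/mol at B3LYP-D3(BJ)/def2-SVP, 41.2 kcal/mol at B3LYP/6-31G(d), 40.1 kcal/mol at ωB97X-D/def2-TZVP and 39.9 kcal/mol at ωB97M-V/def2-TZVP. In electronic energy in the gas phase, the change from B3LYP-D3(BJ)/def2-SVP to B3LYP/6-31G(d)//B3LYP-D3(BJ)/def2-SVP raises the barrier, counted from the reactant at its lowest located minimum, by 3.4 kcal/mol. In electronic energy in the gas phase, the change from B3LYP-D3(BJ)/def2-SVP to ωB97X-D/def2-TZVP//B3LYP-D3(BJ)/def2-SVP raises the barrier, counted from the reactant at its lowest located minimum, by 2.3 kcal/mol.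

One last check on the barrier remains. Going from the gas phase to a conductor-like polarizable continuum model of acetonitrile at B3LYP-D3(BJ)/def2-SVP, in electronic energy, moves the barrier, counted from the reactant at its lowest located minimum, by 0.3 kcal/mol, which counts as about the same. Going from the gas phase to the SMD (solvation model based on density) continuum model of acetonitrile at B3LYP-D3(BJ)/def2-SVP, in electronic energy, moves the barrier, counted from the reactant at its lowest located minimum, by 0.4 kcal/mol, which counts as about the same. Going from the gas phase to a conductor-like polarizable continuum model of toluene at B3LYP-D3(BJ)/def2-SVP, in electronic energy, moves the barrier, counted from the reactant at its lowest located minimum, by 0.2 kcal/mol, which counts as about the same. Going from the gas phase to the SMD (solvation model based on density) continuum model of toluene at B3LYP-D3(BJ)/def2-SVP, in electronic energy, moves the barrier, counted from the reactant at its lowest located minimum, by 0.2 kcal/mol, which counts as about the same.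

Where does the step lead? I arrive at a reaction energy in electronic energy between the minima at the two ends of the path at ωB97M-V/def2-TZVP//B3LYP-D3(BJ)/def2-SVP in the gas phase that comes to 2.4 kcal/mol. I also note a reaction energy in electronic energy between the separate, relaxed molecules of the two sides at ωB97M-V/def2-TZVP//B3LYP-D3(BJ)/def2-SVP in the gas phase that comes to 2.4 kcal/mol. I write down a reaction energy in electronic energy between the minima at the two ends of the path at B3LYP-D3(BJ)/def2-SVP in the gas phase that comes to 4.0 kcal/mol. The blind forecast of 4.0 kcal/mol for the reaction energy in electronic energy between the separate, relaxed molecules of the two sides at ωB97M-V/def2-TZVP//B3LYP-D3(BJ)/def2-SVP in the gas phase came out 1.6 kcal/mol too high, which counts as a hit.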